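How much of the new ring bond is in place when this cation reaches the top of its climb? The reaction as drawn is `CC[C:6]([CH+]/[CH:3]=[CH:4]/CC)=[CH2:9]>>CC[C+:6]1C=[CH:3][C@H:4](CC)[CH2:9]1`. The step drawn here, read from left to right, is a 4 pi electrocyclic ring closure of a pentadienyl cation.

Start with the open chain on the left. Five carbons run in a line: C9, a methylene end; C6, which carries an ethyl group; an unlabelled carbon with the formal plus charge; C3; and C4, which carries the second ethyl group. The product as drawn holds a five-membered ring. The formal charge now stands on C6, and C4 has become a stereocentre.

For the bonds, the drawing is simple to read. One bond forms, C9-C4, and it joins the two ends of the chain. Nothing breaks. C9-C6 drops to a single bond, C3-C4 drops to a single bond, and a new double bond appears between C3 and the unlabelled carbon. C9 bears two hydrogens and C4 bears an ethyl group, so the two ends that must meet are unlike.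

That leaves practical questions. How close are those ends at the top of the climb? How far has the new bond come there, and how much have the two double bonds given way? Do the ends change in charge as they approach?

The optimised transition state has C9-C4 at 2.31 Å at the transition state. The finished ring has C9-C4 at 1.54 Å at the product end of the path. By bond order is meant the Wiberg bond order in the IAO basis, by charge the IAO charge, at B3LYP-D3(BJ)/def2-SVP. The forming bond shows a C9-C4 bond order of 0.33 at the transition state. C9-C4 has made 26% of its change in bond order. The two double bonds of the drawing stand at a C9-C6 bond order of 1.48 and a C3-C4 bond order of 1.35.

Now the charges on the two ends. The methylene end carries -0.17 e on C9 at the reactant end of the path and -0.20 e on C9 at the transition state. The ethyl-bearing end carries 0.06 e on C4 at the reactant end of the path and 0.02 e on C4 at the transition state.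

Where between chain and ring does the top lie? The saddle point is early, and the path has a single stage.

Next comes the height of the climb. Barriers are counted from the reactant at its lowest located minimum; unless something else is named they are given in free energy (low modes after Grimme, 1 atm), in the gas phase, at ωB97M-V/def2-TZVP//B3LYP-D3(BJ)/def2-SVP. In the calculation, the barrier in free energy (low modes after Grimme, 1 atm) above the reactant at its lowest located minimum in the gas phase, always with the saddle point and the minima on both sides as optimised at B3LYP-D3(BJ)/def2-SVP, comes to 11.8 kcal/mol at B3LYP-D3(BJ)/def2-SVP, 13.2 kcal/mol at B3LYP/6-31G(d), 11.4 kcal/mol at M06-2X/def2-TZVP, 10.6 kcal/mol at ωB97X-D/6-311+G(d,p) and 9.8 kcal/mol at ωB97M-V/def2-TZVP.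

What does a surrounding medium do to that climb? The calculation reports that going from the gas phase to the SMD (solvation model based on density) continuum model of acetonitrile at B3LYP-D3(BJ)/def2-SVP, in electronic energy, lowers the barrier, counted from the reactant at its lowest located minimum, by 1.6 kcal/mol. Likewise, going from the gas phase to the SMD (solvation model based on density) continuum model of toluene at B3LYP-D3(BJ)/def2-SVP, in electronic energy, moves the barrier, counted from the reactant at its lowest located minimum, by 0.9 kcal/mol, which counts as about the same.

Where does the step end? The ring closure comes out, as computed, with a -18.5 kcal/mol reaction energy in free energy (low modes after Grimme, 1 atm) between the separate, relaxed molecules of the two sides at ωB97M-V/def2-TZVP//B3LYP-D3(BJ)/def2-SVP in the gas phase.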